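Start with what sits on the reacting atoms in `CC(=O)O[c:6]1nc[cH:4][n:1][n:3]1.CS[C:5]#[CH:8]>>CS[c:5]1[cH:4]cn[c:6](OC(C)=O)[cH:8]1.[N:1]#[N:3]`. In the triazine `CC(=O)O[c:6]1nc[cH:4][n:1][n:3]1`, C6 carries an acetoxy group through oxygen and has N3 as one ring neighbour; its other ring neighbour is the ring nitrogen that bears no label. Across the six-membered ring, C4 carries a hydrogen and is bonded to N1, and N1 is bonded to N3. The alkyne `[CH:8]#[C:5]SC` has a hydrogen on C8 and a methylthio group, attached through sulfur, on C5. The step drawn here, read from left to right, is a Diels-Alder reaction of a triazine or pyridazine with an alkyne in which dinitrogen leaves in the same kinetic step. From the saddle point the path followed at this level leads down to the aromatic ring and dinitrogen and passes the bicyclic adduct's geometry without stopping at a minimum.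

C6 and C4 are the two ring carbons that take up the alkyne: C6-C8 forms at one end and C4-C5 at the other. C6-N3 and N1-C4 break, and N1 and N3 leave as dinitrogen, `N#N`. New in `CS[c:5]1[cH:4]cn[c:6](OC(C)=O)[cH:8]1` is a six-membered pyridine ring in which the two alkyne carbons stand between C4 and C6; C6 bears the acetoxy group, C5 the methylthio group, and C4 and C8 each a hydrogen.

Counted from the separated molecules: electronic energies, gas phase, geometries from B3LYP-D3(BJ)/def2-SVP throughout. At B3LYP-D3(BJ)/def2-SVP this step's barrier is 18.7 kcal/mol, at ωB97M-V/def2-TZVP 22.8 kcal/mol: a move by +4.1 kcal/mol. The median move among 296 steps of its class computed alike is +4.1 kcal/mol; the middle eight tenths reach from +3.0 kcal/mol to +6.4 kcal/mol: this step lies inside that span. The barrier at ωB97M-V/def2-TZVP of a next step computed alike is estimated by its barrier at B3LYP-D3(BJ)/def2-SVP with the class's median added, give or take 2.3 kcal/mol: among the steps counted the allowance covered eight of ten or more. Taken as it is, this step's barrier at B3LYP-D3(BJ)/def2-SVP misses the one at ωB97M-V/def2-TZVP by 4.1 kcal/mol; the median puts the sum at 22.8 kcal/mol, a distance of 0.0 kcal/mol: within the allowance. This step is one of the 296 steps counted.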